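In `Cl[c:7]1o[cH:5][cH:1][cH:3]1` a five-membered ring holds one oxygen atom and four carbon atoms. C7 bears the chlorine atom and is bonded to the ring oxygen and to C3. C5 bears a hydrogen atom and is bonded to the ring oxygen and to C1. C3 and C1 join the two ends. In `O=C[C:6](F)=[CH2:2]` the methylene carbon C2 is doubly bonded to C6, and C6 carries both the fluorine atom and the aldehyde group. The product `O=C[C@:6]1(F)[C@H:5]2O[C@:7](Cl)([CH:3]=[CH:1]2)[CH2:2]1` shows what must happen. C7-C2 forms and C5-C6 forms, so the chlorinated carbon is joined to the methylene end and the hydrogen-bearing carbon to the fluorinated one. C7-C3 drops to a single bond, C1-C5 drops to a single bond, and C2-C6 drops to a single bond, while C3-C1 rises to a double bond. The ring oxygen stays bonded to C7 and C5 and becomes a bridge in the bicyclic product. At the saddle point the reacting atoms form a ring of six atoms; the arrangement is endo, with the aldehyde partner s-cis. The saddle point and the minima on both sides were optimised at B3LYP-D3(BJ)/def2-SVP; every other level enters as a single point on those structures. How high is the barrier, and how does the number differ when other levels are applied to these structures? On conventions, what follows is electronic energy at B3LYP-D3(BJ)/def2-SVP in the gas phase wherever nothing else is named, with each barrier counted from the separated molecules. The dispersion term comes as a contribution of its own: at B3LYP-D3(BJ)/def2-SVP, in electronic energy, the D3(BJ) dispersion term lowers the barrier, counted from the separated molecules, by 8.4 kcal/mol. Next are the other levels, taken by name. With the dispersion term left out and the basis set exchanged, going from B3LYP-D3(BJ)/def2-SVP to B3LYP/6-31G(d)//B3LYP-D3(BJ)/def2-SVP, in electronic energy in the gas phase, raises the barrier, counted from the separated molecules, by 7.3 kcal/mol. With the dispersion term kept, going from B3LYP-D3(BJ)/def2-SVP to B3LYP-D3(BJ)/6-31G(d)//B3LYP-D3(BJ)/def2-SVP, in electronic energy in the gas phase, lowers the barrier, counted from the separated molecules, by 1.1 kcal/mol. For the remaining level that has such a value, going from B3LYP-D3(BJ)/def2-SVP to ωB97X-D/6-311+G(d,p)//B3LYP-D3(BJ)/def2-SVP, in electronic energy in the gas phase, raises the barrier, counted from the separated molecules, by 3.9 kcal/mol. What, then, are the barriers themselves? In the calculation, keeping the structures of the saddle point and of the minima on both sides as B3LYP-D3(BJ)/def2-SVP gave them, the barrier in electronic energy above the separated molecules in the gas phase is 14.6 kcal/mol at B3LYP-D3(BJ)/def2-SVP, 21.9 kcal/mol at B3LYP/6-31G(d), 22.9 kcal/mol at B3LYP/def2-SVP, 13.5 kcal/mol at B3LYP-D3(BJ)/6-31G(d), 15.6 kcal/mol at M06-2X/6-31G(d) and 18.4 kcal/mol at ωB97X-D/6-311+G(d,p).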